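Groups on the reacting atoms first, straight from the drawing: `COC(=O)[C:9](/[CH:7]=[N:3]/c1c(F)c(F)c(F)c(F)c1F)=[N+:1]=[N-:6]>>COC(=O)[c:9]1[cH:7][n:3](-c2c(F)c(F)c(F)c(F)c2F)[n:6][n:1]1`. C9 carries the ester group and the diazo unit, with N1 bound to C9 and N6 at the far end. C7 is a single carbon with one hydrogen, joined to C9. N3 is the imine nitrogen, double-bonded to C7, and it bears the pentafluorophenyl group.

The step drawn here, read from left to right, is a ring closure of an alpha-diazoimine to a 1,2,3-triazole.

N3-N6 is the one new bond, and no bond is marked as breaking. The product has a five-membered ring.

The forecaster reasoned that N3 would swing its lone pair onto N6. It reasoned that the pentafluorophenyl group would pull density away from that lone pair and raise the barrier noticeably. The forecaster argued that the ester group would make N6 a more willing acceptor, but that it would also stabilise the diazo compound. Bringing N3 toward N6 should cost something too. The forecaster concluded that the barrier would stand above that of an alkyl-substituted imine. It reasoned that the new bond would still be long at the saddle point because the stabilisation of the ring would come only late.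

Now the saddle point, which has a single imaginary frequency of 124i cm-1. The optimised structure has N3-N6 at 2.15 Å at the transition state. The forecast of 2.05 Å for N3-N6 was 0.10 Å too short, which counts as a hit. The path closes with N3-N6 at 1.37 Å at the product end of the path.

How far has each bond moved? The bond orders are of Wiberg's kind, in the IAO basis and the charges are IAO charges, at B3LYP-D3(BJ)/def2-SVP. The new bond shows an N3-N6 bond order of 0.36 at the transition state, and N3-N6 stands at 28% of its change in bond order. Along the rest of the chain there are a C7-C9 bond order of 1.22, an N3-C7 bond order of 1.61 and an N1-N6 bond order of 2.23. The transition state is early.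

Next, how high is the climb? The level is ωB97X-D/def2-TZVP//B3LYP-D3(BJ)/def2-SVP in the gas phase and the energies are given in electronic energy, unless something else is named; a barrier is counted from the reactant at its lowest located minimum. The calculation gives a 10.8 kcal/mol barrier in electronic energy above the reactant at its lowest located minimum at ωB97X-D/def2-TZVP//B3LYP-D3(BJ)/def2-SVP in the gas phase. The blind forecast of 21.0 kcal/mol for the barrier in electronic energy above the reactant at its lowest located minimum at ωB97X-D/def2-TZVP//B3LYP-D3(BJ)/def2-SVP in the gas phase was 10.2 kcal/mol too high. The step ends with a reaction energy in electronic energy between the separate, relaxed molecules of the two sides at ωB97X-D/def2-TZVP//B3LYP-D3(BJ)/def2-SVP in the gas phase that comes to -12.3 kcal/mol.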